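What happens when this four-membered lactone comes apart, and how high is the barrier to it?

Start with the structure and put your finger on each ring atom: `C[C@:2]1(c2ccccn2)[CH2:9][C:7](=O)[O:8]1`. The ring holds three carbons and one oxygen. C2 is the fully substituted carbon: it carries a methyl group and a pyridine ring, attached through the ring carbon next to the pyridine nitrogen, and inside the ring it is bonded to O8 and to C9. C9 is a methylene group standing between C2 and C7. C7 is the carbonyl carbon: it carries the exocyclic oxygen and is bonded to O8, the ring oxygen, which links back to C2. C2 is drawn with a defined configuration.

Now the reaction as drawn: `C[C@:2]1(c2ccccn2)[CH2:9][C:7](=O)[O:8]1>>C[C:2](c1ccccn1)=[CH2:9].O=[C:7]=[O:8]`. Read the two sides against each other, atom by atom. On the right, C2 and C9 are the two ends of a carbon-carbon double bond, with the methyl group and the pyridine ring still on C2 and with C9 now a terminal methylene. That alkene carries no stereocentre. C7 and O8 have left as carbon dioxide, `O=[C:7]=[O:8]`, with the exocyclic oxygen still on C7. Two bonds break, and they lie on opposite sides of the ring: C9-C7 and C2-O8. Each breaks in the same step, and the ring falls into two fragments of two ring atoms each. No hydrogen moves, and the pyridine ring keeps all of its bonds. The drawing tells us which bonds change, and the height of the barrier is a matter for the calculation.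

No structure was relaxed in a solvent: each number there rests on single points at the gas-phase geometries and is set against the gas phase; energies are electronic, at B3LYP-D3(BJ)/def2-SVP, the barrier counted from the minimum at the reactant end of the path; 0.5 kcal/mol or less counts as about the same. The calculation gives this step a barrier of 32.5 kcal/mol in the gas phase. In acetonitrile the conductor-like model lowers the barrier by 5.7 kcal/mol and SMD lowers it by 5.4 kcal/mol. In toluene the conductor-like model lowers the barrier by 2.9 kcal/mol and SMD lowers it by 2.6 kcal/mol. In the conductor-like model the barrier comes out 2.8 kcal/mol lower in acetonitrile than in toluene. Charges are IAO charges. The labelled atoms as drawn are the ring atoms C2, C9, C7 and O8: C9-C7 and C2-O8 break, C9-C2 rises to a double bond, and O8-C7 rises to a double bond. At the transition state the labelled atoms bear 0.25 e more charge, signs aside, than at the reactant end of the path. Take 100 steps computed alike whose labelled atoms bear over 0.10 e more charge, signs aside, at the transition state: acetonitrile in the conductor-like model lowers the barrier in 64 of them, leaves it about the same in 20 and raises it in 16; this step is among the 64 with the lower barrier; in SMD acetonitrile lowers this step's barrier.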